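Which bonds have to be made and broken in `C=[C:5]1[O:8][C:6](=O)[C@:1]1(C)c1ccccn1>>C=[C:5]=[O:8].C[C:1](c1ccccn1)=[C:6]=O`?

The bonds to break are C1-C5 and C6-O8, and the drawing calls for a new bond between no two atoms that were apart. As drawn, from left to right, this step is a [2+2] cycloreversion of a 4-alkylidene beta-lactone to two ketenes. The reactant holds a four-membered ring of C1, C5, O8 and C6. C5 carries an exocyclic methylene group, C6 carries a carbonyl oxygen, and O8 is the ring oxygen between C5 and C6. C1 is a stereocentre as drawn; beyond its ring bonds to C5 and C6, it bears a methyl group and a pyridine ring, joined through the ring carbon next to the nitrogen. With C1-C5 gone, C1 stays on C6, and C1-C6 rises to a double bond. That fragment is the disubstituted ketene, with C6 as its central carbon and C1 as its substituted end. With C6-O8 gone, O8 stays on C5, and O8-C5 rises to a double bond. That fragment is the parent ketene, with C5 as its central carbon between the methylene end and O8. In the disubstituted ketene, C1 is a doubly bonded carbon and the stereocentre is gone.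

Every structure stays as optimised in the gas phase; a solvent model changes the energy alone; the barriers told here are electronic energies, all at B3LYP-D3(BJ)/def2-SVP; a barrier is counted from the reactant at its lowest located minimum. This step has a barrier of 48.2 kcal/mol in the gas phase and one of 44.6 kcal/mol in a conductor-like polarizable continuum model of acetonitrile: the change of medium shifts the barrier by -3.6 kcal/mol. Among the steps counted for the class, 55 in all, the median shift of the barrier is -4.7 kcal/mol; eight of ten lie between -7.1 kcal/mol and -2.9 kcal/mol; this step belongs to those counted and lies within that span. With a further step of the class in view, the class's rule gives that step's barrier in the conductor-like model of acetonitrile as the one in the gas phase less 4.7 kcal/mol, plus or minus 2.4 kcal/mol, the span's greatest distance from the median; what the margin covers is the shift's spread among the counted steps, not a model's error; the margin of this class is larger than half of its median shift (2.4 kcal/mol against 4.7 kcal/mol): in eight of ten counted steps the barrier shifts the same way, by -7.1 kcal/mol at one end and -2.9 kcal/mol at the other. With this step's own numbers the rule reads 48.2 kcal/mol less 4.7 kcal/mol, or 43.5 kcal/mol; the barrier computed in the conductor-like model of acetonitrile is 44.6 kcal/mol; the gap, 1.1 kcal/mol, lies inside the margin; with nothing taken off the gap would be 3.6 kcal/mol.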